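How high is the barrier for this ring to swing past its neighbours? I turn to the drawing. Here it is: `Cc1c[c:1]([CH3:5])[c:7]([cH:8]c1)-[c:9]1[c:6]2c(nc(SC)[n:3]1)[nH]cc2[C:4]#N` I see a six-membered ring with a pair of nitrogens, fused to a five-membered ring that holds a nitrogen with its hydrogen. A methylthio group sits on the six-membered ring, and a cyano group sits on the five-membered ring. C9 carries a benzene ring with methyl groups, joined through C7. That ring is my moving part, and the bond C7-C9 is my axis. What happens here is the passage of two joined aromatic rings through one plane. Next to the axis, C6 belongs to a fused ring, N3 is bare, C1 bears a methyl group and C8 bears a hydrogen. Going through the plane brings C1 past N3 and C8 past C6. The source of both geometries and energies is OrbMol v2, which is a neural network potential. First comes the blind forecast.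

The forecaster took the methyl on C1 pressing against N3 as the milder pairing, because a bare nitrogen offered little bulk and its lone pair could even accept weak contacts from the methyl hydrogens. It then looked at H8 on C8, which pointed at the cyano carbon C4. The five-membered ring splayed that substituent outward and the cyano group was slim, it reasoned, which made this contact weaker than one between fused six-membered rings, yet still the costlier of the pair. Both contacts acted at once in the flat form, but the forecaster saw relief in widening angles at C9, bending the cyano group away and tilting the methyl, and judged the total moderate. For the minimum, it weighed the methyl and cyano group pushing toward a strong twist against residual conjugation pulling back, and settled on a twist short of perpendicular.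

Now the calculation. The angle between the two ring planes moves from about 50° through 0° in the transition structure to about 50°. The guess of 63° for the twist at the start was about 13° too wide. The potential imitates ωB97M-V/def2-TZVPD. I look at the contacts. At the saddle point, where C1 meets N3, H5···N3 is down to 2.49 Å. Where C8 passes C6, H8···C4 closes to 2.07 Å at the saddle point. At the transition state the angle C7-C9-C6 comes to 127°; it is 122° at the start and 123° at the end. Now the energy. Counting starts at the starting form, with gas-phase electronic energy, unless noted. The turn costs a climb of 7.5 kcal/mol in electronic energy to the saddle point, and I also read a free energy barrier of 8.8 kcal/mol at 298 K (low modes after Grimme). The barrier rests on one initial conformer. The guess for the barrier in electronic energy, 11.5 kcal/mol, lay 4.0 kcal/mol too high. The end minus the start is 0.1 kcal/mol in electronic energy, too little to call one the lower. A second flat form, C1 beside C6, was left out.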